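`C[C:9]#[N+:8][N-:7]/[CH:1]=[N:5]/c1ccc(C#N)cc1`

A: The bond to make is C9-N5, and no bond has to break, in `C[C:9]#[N+:8][N-:7]/[CH:1]=[N:5]/c1ccc(C#N)cc1>>C[c:9]1[n:8][n:7][cH:1][n:5]1-c1ccc(C#N)cc1`.

B: Read me the left side.

A: C9 carries the methyl group and is drawn triple to N8, which bears the plus charge. N7 bears the minus charge and is joined to C1, which carries a hydrogen. C1 is drawn double to N5, and N5 carries the cyanophenyl ring.

B: And the right side?

A: C9, N8, N7, C1 and N5 now stand in one ring, with the methyl group still on C9 and the cyanophenyl ring still on N5. The triazole ring of the product has five members.

The step drawn here, read from left to right, is a ring closure of an N-imidoyl nitrile imine to a 4H-1,2,4-triazole.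

B: Then the questions. How high is the saddle point between these two structures? From which point is that height counted? How far does the number move with the level of theory, and how far with the medium? Where does the step end in energy?

A: Take the height. Unless something else is named, barriers are counted from the reactant at its lowest located minimum and given in electronic energy, in the gas phase, at ωB97M-V/def2-TZVP//B3LYP-D3(BJ)/def2-SVP. The step has a barrier of 5.2 kcal/mol at ωB97M-V/def2-TZVP//B3LYP-D3(BJ)/def2-SVP in the gas phase, in electronic energy, above the reactant at its lowest located minimum.

B: The path has a minimum at its reactant end as well. What does a count from there give?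

A: The step has a barrier of 5.2 kcal/mol at ωB97M-V/def2-TZVP//B3LYP-D3(BJ)/def2-SVP in the gas phase, in electronic energy, above the minimum at the reactant end of the path.

B: Now hold the geometries and change the level. What comes out?

A: The barrier in electronic energy above the reactant at its lowest located minimum in the gas phase, always with the saddle point and the minima on both sides as optimised at B3LYP-D3(BJ)/def2-SVP, comes to 6.6 kcal/mol at B3LYP-D3(BJ)/def2-SVP, 5.4 kcal/mol at B3LYP-D3(BJ)/6-31G(d), 6.7 kcal/mol at PBE0-D3(BJ)/def2-SVP and 5.2 kcal/mol at ωB97M-V/def2-TZVP.

B: Each against the level of the geometry, then.

A: With B3LYP-D3(BJ)/def2-SVP as the reference, B3LYP-D3(BJ)/6-31G(d)//B3LYP-D3(BJ)/def2-SVP gives a barrier, counted from the reactant at its lowest located minimum, that is 1.2 kcal/mol lower, in electronic energy in the gas phase.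

B: And the next one?

A: With B3LYP-D3(BJ)/def2-SVP as the reference, PBE0-D3(BJ)/def2-SVP//B3LYP-D3(BJ)/def2-SVP moves the barrier, counted from the reactant at its lowest located minimum, by no more than 0.1 kcal/mol, in electronic energy in the gas phase: the two values count as about the same.

B: What about the medium?

A: The calculation has four shifts to offer, from two solvents and two continuum models. At B3LYP-D3(BJ)/def2-SVP, in electronic energy, a conductor-like polarizable continuum model of acetonitrile in place of the gas phase moves the barrier, counted from the reactant at its lowest located minimum, by 0.7 kcal/mol: the two values count as about the same.

B: The other model for that solvent?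

A: At B3LYP-D3(BJ)/def2-SVP, in electronic energy, the SMD (solvation model based on density) continuum model of acetonitrile in place of the gas phase moves the barrier, counted from the reactant at its lowest located minimum, by 0.7 kcal/mol: the two values count as about the same.

B: And the second solvent?

A: At B3LYP-D3(BJ)/def2-SVP, in electronic energy, a conductor-like polarizable continuum model of toluene in place of the gas phase moves the barrier, counted from the reactant at its lowest located minimum, by 0.4 kcal/mol: the two values count as about the same.

B: With its other model?

A: At B3LYP-D3(BJ)/def2-SVP, in electronic energy, the SMD (solvation model based on density) continuum model of toluene in place of the gas phase moves the barrier, counted from the reactant at its lowest located minimum, by 0.5 kcal/mol: the two values count as about the same.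

B: Where does the step lead?

A: The step has a reaction energy of -45.4 kcal/mol at B3LYP-D3(BJ)/def2-SVP in the gas phase, in electronic energy, between the minima at the two ends of the path.

B: And at the level we began with?

A: The calculation finds a reaction energy of -53.1 kcal/mol at ωB97M-V/def2-TZVP//B3LYP-D3(BJ)/def2-SVP in the gas phase, in electronic energy, between the minima at the two ends of the path.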